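`C/[N+:9]([CH2-:6])=[CH:5]/[C:2](C)=O.[CH:4]#[CH:3]>>C[N:9]1[CH2:6][CH:3]=[CH:4][C@@H:5]1[C:2](C)=O`

`C/[N+:9]([CH2-:6])=[CH:5]/C.[CH:4]#[CH:3]>>C[N:9]1[CH2:6][CH:3]=[CH:4][C@H:5]1C`

One class holds both reactions shown: taken from left to right as drawn, either one is a 1,3-dipolar cycloaddition of an azomethine ylide to an alkyne.

The acetyl member and the methyl member share one partner, the alkyne with carbons C3 and C4, and one core in the ylide: a methylene end C6 on a positively charged nitrogen N9, which is double-bonded to C5. The left-hand side of each reaction holds these two separate molecules; the right-hand side holds one molecule, a five-membered ring of N9, C6, C3, C4 and C5. Two bonds form, C5-C4 and C6-C3. C4-C3 is drawn triple on the left and double on the right. The link from N9 to C5 is drawn double on the left and single on the right, and the formal charges on N9 and C6 are gone. No bond breaks. The one group changed is the substituent on C5: an acetyl group, joined through its carbonyl carbon C2, in the acetyl member, and a methyl group in the methyl member. On both sides it sits directly on C5, an atom that takes one of the new bonds.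

One definition serves both members: right-hand side less left-hand side, taken between the separate, relaxed molecules of the two sides; the same structures, those optimised at B3LYP-D3(BJ)/def2-SVP, are used at both levels; lower means more negative or less positive, and a lower member is named only where the two differ by more than 1.0 kcal/mol; the reaction energies compared are electronic ones, for the gas phase.

At B3LYP-D3(BJ)/def2-SVP the reaction energy of the acetyl member is -69.7 kcal/mol and that of the methyl member -85.2 kcal/mol; the methyl member's reaction energy is the lower of the two, by 15.5 kcal/mol.

At ωB97M-V/def2-TZVP, -72.0 kcal/mol is computed as the reaction energy of the acetyl member, -86.0 kcal/mol as that of the methyl member; the methyl member's reaction energy is the lower of the two, by 14.0 kcal/mol.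

On paper, the methyl member's reaction forwards and the acetyl member's backwards add up to an exchange, whose energy is the methyl member's reaction energy less the acetyl member's.

The step from B3LYP-D3(BJ)/def2-SVP to ωB97M-V/def2-TZVP changes the reaction energy of the acetyl member by -2.3 kcal/mol and that of the methyl member by -0.8 kcal/mol; with its sign, the difference is -15.5 kcal/mol before and -14.0 kcal/mol after the change, 1.5 kcal/mol apart.

From 374 reactions of this class 545 pairs were formed and counted: 0.8 kcal/mol is the median size of a difference's change, 3.6 kcal/mol that of a reaction energy's shift; in eight pairs out of ten the change is 1.9 kcal/mol or less; a lower member is named at B3LYP-D3(BJ)/def2-SVP in 468 pairs; at ωB97M-V/def2-TZVP that member stays lower in 447, gives way in none, and the call is too close in 21; this pair is part of that count.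

In the case of one more pair from this class, carry the difference at B3LYP-D3(BJ)/def2-SVP over unchanged; eight times out of ten the difference at ωB97M-V/def2-TZVP lies within 1.9 kcal/mol of that; of the 468 ranked pairs the ranking survives in 447; single reaction energies are shifted at least twice as much, 3.6 kcal/mol against 0.8 kcal/mol in the median; agreement between the two settings is counted; the accuracy of either level is a separate matter.

The rule, applied to this pair, misses by 1.5 kcal/mol, within the 1.9 kcal/mol allowed; the methyl member stays the lower member, at B3LYP-D3(BJ)/def2-SVP and at ωB97M-V/def2-TZVP.

How often such an estimate holds was counted on some computed cases of the class; for further cases it may hold less often.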